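In the step `C[C-:4](O)/[NH+:7]=[CH:5]\N.C[CH3:8]>>C[C:4](O)([NH:7][CH2:5]N)[CH2:8]C`, the carbon C4 carries a methyl group and a hydroxyl group beside its bond to N7, and C5 carries an amino group and one hydrogen. A carbon-carbon bond forms, a carbon-hydrogen bond forms, a carbon-hydrogen bond breaks and a carbon-nitrogen double bond becomes a single bond: this pattern the step shares with the other members of its class, steps that start from two molecules, all from a public data set, all recomputed alike. Of a structure only the changing bonds, and which of them have an atom in common, decide on membership; 10 non-hydrogen atoms is the largest member's size. The molecule `C[C-:4](O)/[NH+:7]=[CH:5]\N` is an open chain that is neutral overall and holds two formal charges on neighbouring atoms: C4 bears the negative charge, and N7 bears the positive charge, one hydrogen and a double bond to C5. Its partner `C[CH3:8]` is ethane, in which C8 bears a methyl group, two hydrogens and the reacting hydrogen H8. The two molecules are joined at carbon: C4-C8 forms. C8-H8 breaks, and H8 goes to the other end of the carbon-nitrogen double bond, where C5-H8 forms. C5-N7 drops to a single bond. The product `C[CH2:8][C:4](C)(O)[NH:7][CH2:5]N` holds no formal charges. Its new bonds give C4 an ethyl group, so that C4 bears four groups and no hydrogen, and they give C5 a second hydrogen, so that C5 is a methylene carbon between N7 and the amino group. N7 is now a neutral amine nitrogen. Gas phase, electronic energies, barriers from the separated molecules; the geometries come from B3LYP-D3(BJ)/def2-SVP. From B3LYP-D3(BJ)/def2-SVP to ωB97M-V/def2-TZVP this step's barrier goes from 30.1 kcal/mol to 33.2 kcal/mol: by +3.1 kcal/mol. Its class, 78 steps computed alike, has a median of +3.1 kcal/mol for that change, with eight of ten from +1.0 kcal/mol to +6.3 kcal/mol: this step lies inside that span. A median move of +3.1 kcal/mol is less than the scatter around it: the allowance counts for more than the median; what carries over to a next step computed alike is the barrier at B3LYP-D3(BJ)/def2-SVP plus the class's median, with an allowance of 3.2 kcal/mol, as an estimate of the barrier at ωB97M-V/def2-TZVP: it held in eight of ten or more of these steps. With nothing added this step's barriers at B3LYP-D3(BJ)/def2-SVP and at ωB97M-V/def2-TZVP lie 3.1 kcal/mol apart; adding the median gives 33.2 kcal/mol and leaves 0.0 kcal/mol: within the allowance. This step is one of the 78 steps counted.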